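Here is the drawing, and we read it group by group: `C[N:5](C)C.C=CC[CH2:1][Cl:2]>>C=CC[CH2:1][N+:5](C)(C)C.[Cl-:2]`. N5 carries three methyl groups and nothing else. C1 is a methylene end that carries Cl2, and its other neighbour is a second methylene, which carries the vinyl group. The left side of the drawing is neutral, while the right side holds a positively charged N5 and a chloride anion. On the board, then, N5-C1 forms and C1-Cl2 breaks.

As drawn, from left to right, this step is a Menshutkin reaction (an amine with an alkyl halide).

What should we look for from the structures alone? One would expect N5 to reach C1 from the side opposite Cl2. The forecaster thought the vinyl group would behave like a plain alkyl chain. The forecaster thought the three methyl groups on N5 would press against the hydrogens of C1 and raise the barrier somewhat. The forecaster judged chloride an adequate leaving group. It reasoned that the medium would ease the building of charge. From these points the forecaster guessed a figure for the barrier. The forecaster reasoned that a neutral pair turning into ions would need a late transition state. It expected C1-Cl2 to change before N5-C1. The forecaster pictured one smooth stage, since a backside displacement should hide no intermediate.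

Now we turn from the board to the path. Barriers are counted from the complex of the two partners; unless something else is named they are given in electronic energy, in a conductor-like polarizable continuum model of acetonitrile, at B3LYP-D3(BJ)/ma-def2-SVP (with p functions on hydrogen); the geometries were optimised in that medium too. Bond orders are Wiberg bond orders in the IAO basis.

Our eyes go to N5-C1 and C1-Cl2, and in the calculation at 23% of the stretch of the path in which the bonds change the electronic energy at B3LYP-D3(BJ)/ma-def2-SVP (with p functions on hydrogen) in a conductor-like polarizable continuum model of acetonitrile is 8.4 kcal/mol above the complex of the two partners, with N5-C1 at 2.48 Å (bond order 0.14), C1-Cl2 at 2.14 Å (0.69).

Where does the transition state lie? The transition state comes at 38% of the stretch of the path in which the bonds change. The blind forecast that the transition state would be late does not hold: the two forming and breaking bonds have made 38% of their change in bond order at the transition state, on average: by that measure (under 40% early, over 60% late) it is early; where it lies on the way, in per cent of the stretch, is another measure.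

How high does it stand? We find a 16.9 kcal/mol barrier in electronic energy above the complex of the two partners at ωB97M-V/def2-TZVP//B3LYP-D3(BJ)/ma-def2-SVP (with p functions on hydrogen) in a conductor-like polarizable continuum model of acetonitrile. The path itself has a 10.2 kcal/mol barrier in electronic energy above the complex of the two partners at B3LYP-D3(BJ)/ma-def2-SVP (with p functions on hydrogen) in a conductor-like polarizable continuum model of acetonitrile. The blind forecast of 22.0 kcal/mol for the barrier in electronic energy above the complex of the two partners at B3LYP-D3(BJ)/ma-def2-SVP (with p functions on hydrogen) in a conductor-like polarizable continuum model of acetonitrile lies 11.8 kcal/mol over the calculated value.

Do the two bonds change together or one after the other? C1-Cl2 reaches half of its change at 41% of the stretch of the path in which the bonds change; N5-C1 reaches half of its change at 56% of that stretch. The blind forecast that C1-Cl2 would change before N5-C1 along the path has the numbers leaning in its favour: they put C1-Cl2 ahead, though not by enough on every measure for a firm call.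

Turning to the shape of the profile, the forecast that the path would run in one stage holds: the path has a single stage.

We go back to N5 and Cl2 once more, and the computed path has this: at 97% of the stretch of the path in which the bonds change the electronic energy at B3LYP-D3(BJ)/ma-def2-SVP (with p functions on hydrogen) in a conductor-like polarizable continuum model of acetonitrile is 13.5 kcal/mol below the complex of the two partners, with N5-C1 at 1.69 Å (bond order 0.83), C1-Cl2 at 2.84 Å (0.04).

The point at 97% of that stretch is not the path's end: its energy stands 14.0 kcal/mol above the minimum at the product end of the path. The calculation gives a reaction energy in electronic energy between the minima at the two ends of the path at B3LYP-D3(BJ)/ma-def2-SVP (with p functions on hydrogen) in a conductor-like polarizable continuum model of acetonitrile that comes to -27.5 kcal/mol.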